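The tert-butoxy member is `CO[C:2]([O:1][CH2:4][C:7](OC(C)(C)C)=[CH2:9])=[S:3]>>CO[C:2](=[O:1])[S:3][CH2:9][C:7](OC(C)(C)C)=[CH2:4]`, and the phenyl member is `CO[C:2]([O:1][CH2:4][C:7](c1ccccc1)=[CH2:9])=[S:3]>>CO[C:2](=[O:1])[S:3][CH2:9][C:7](c1ccccc1)=[CH2:4]`. The two reactions drawn here belong to one class: read from left to right, each is a [3,3] rearrangement of an O-allylic thiono compound to the S-allylic thiolo compound, drawn as one step.

The single change between the two structures is the group on C7: a tert-butoxy group in the tert-butoxy member, a phenyl group in the phenyl member. In each reactant, C2 carries a methoxy group, a double bond to S3 and a single bond to O1. O1 is bonded to the methylene carbon C4, C4 to C7, and C7 by a double bond to the terminal methylene carbon C9. In both reactions, the bond S3-C9 forms and the bond O1-C4 breaks, while C2-O1 rises to a double bond, S3-C2 drops to a single bond, C4-C7 rises to a double bond and C7-C9 drops to a single bond. The reacting atoms form a ring of six atoms, a chair at the transition state. C7 stands in neither the bond that forms nor the bond that breaks; it is bonded directly to C4 and C9, the two carbons that lose and gain a bond, and the changed group sits on it. In each product, C2 carries the methoxy group, a double bond to O1 and a single bond to S3; S3 is bonded to C9, C9 to C7, and C7 by a double bond to C4.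

The kind of energy and the level stay the same throughout: electronic energy, at B3LYP-D3(BJ)/def2-SVP; which barrier is the lower is said only for gaps over 1.0 kcal/mol; no structure is optimised anew in the solvent model: the geometries are the gas-phase ones; either member's barrier starts from the reactant at its lowest located minimum. In the gas phase the barrier is 28.1 kcal/mol for the tert-butoxy member and 26.3 kcal/mol for the phenyl member: the phenyl member has the lower one, by 1.8 kcal/mol. In a conductor-like polarizable continuum model of toluene one finds a barrier of 27.3 kcal/mol for the tert-butoxy member and of 25.0 kcal/mol for the phenyl member; the gap is 2.3 kcal/mol, and the lower barrier is the phenyl member's. With the change of medium the tert-butoxy member's barrier moves by -0.8 kcal/mol and the phenyl member's by -1.3 kcal/mol; with its sign, as the phenyl member's barrier less the tert-butoxy member's, the gap reads -1.8 kcal/mol and then -2.3 kcal/mol: a move of 0.5 kcal/mol. For the 143 pairs counted in this class, which 121 reactions make up, the same change of medium moves a barrier by 0.9 kcal/mol in the median and a pair's gap by 0.3 kcal/mol, sizes without sign; eight of ten gaps move by 0.7 kcal/mol or less; among the 79 pairs with a called gap in the gas phase the order is the same in the conductor-like model of toluene for 72, the other way round for none and too close to call for 7; the count holds this pair too. Should a further pair of this class come up, the gap in the conductor-like model of toluene is estimated as the gap in the gas phase, plus or minus 0.7 kcal/mol in eight cases of ten; a single barrier is another matter: its median move, 0.9 kcal/mol, is at least twice the gap's, 0.3 kcal/mol; these numbers leave aside how near the continuum model comes to the truth. This pair's gap moves by 0.5 kcal/mol, within the 0.7 kcal/mol that eight of ten keep; the phenyl member has the lower barrier in the gas phase and in the conductor-like model of toluene alike: the order holds.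

How often such an estimate holds was counted on some computed cases of the class; for further cases it may hold less often.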